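Start with what the drawing settles: `c1ccc([C@H:5]2[CH:3]=[CH:4][O:6]2)nc1>>c1ccc(/[CH:5]=[CH:3]/[CH:4]=[O:6])nc1`. The left side holds a four-membered ring of C5, C3, C4 and O6. C5 carries a hydrogen and a pyridine ring, joined through the carbon next to the ring nitrogen. C3 and C4 each carry one hydrogen, and O6 is bonded to C4 and C5 alone. As drawn, from left to right, this step is a four-electron ring opening of a 2H-oxete.

What has to change? O6-C5 breaks. C4-C3 drops to a single bond, O6-C4 rises to a double bond and C3-C5 rises to a double bond. The pyridine ring is drawn alike on both sides. A drawing gives the start and the finish and leaves the route open, and a careful reader asks for each point in turn. How far has O6-C5 opened at the transition state? Do C4-C3, O6-C4 and C3-C5 keep pace with it? Does charge collect on either end of the breaking bond? How high is the climb?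

By bond order is meant the Wiberg bond order in the IAO basis, by charge the IAO charge, at B3LYP-D3(BJ)/def2-SVP. First, is the structure in question a genuine saddle point? The optimised geometry has a single imaginary frequency of 601i cm-1. The ring bond begins with an O6-C5 distance of 1.47 Å at the reactant end of the path, and the saddle point has an O6-C5 distance of 1.97 Å at the transition state. That stretched bond shows a bond order of 0.51 for O6-C5, and O6-C5 has covered 48% of the way to its product bond order.

What about the neighbouring bonds in that structure? The calculation has a bond order of 1.36 for O6-C4, a bond order of 1.20 for C3-C5 and a bond order of 1.54 for C4-C3. Where between the two ends does this structure lie, and does anything intervene on the way? This is a central transition state, and along the path the bonds change in one stage.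

Next, the charge question, taken one atom at a time. On the oxygen side the calculation has O6 with a charge of -0.38 e at the reactant end of the path and O6 with a charge of -0.42 e at the transition state. On the carbon side it has C5 with a charge of 0.11 e at the reactant end of the path and C5 with a charge of 0.07 e at the transition state.

The energy remains to be asked about, and its terms need stating. The setting, unless another is named: electronic energy, ωB97M-V/def2-TZVP//B3LYP-D3(BJ)/def2-SVP, the gas phase, with a barrier measured from the minimum at the reactant end of the path. The climb to the saddle point comes out as a 23.7 kcal/mol barrier at ωB97M-V/def2-TZVP//B3LYP-D3(BJ)/def2-SVP in the gas phase, in electronic energy, above the minimum at the reactant end of the path. Where does the step end? The open chain stands at the end of the path with a -25.2 kcal/mol reaction energy at ωB97M-V/def2-TZVP//B3LYP-D3(BJ)/def2-SVP in the gas phase, in electronic energy, between the minima at the two ends of the path.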